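The drawn reactant `C/C(C(=O)N(C)C)=[C:4]1/[CH2:9][C:1](=O)[O:7]1` holds a four-membered ring. In that ring C1 carries a carbonyl oxygen and is bonded to the ring oxygen O7 and to the methylene carbon C9. C4, the fourth ring member, lies between C9 and O7 and carries an exocyclic double bond to a carbon that bears a methyl group and the dimethylamide group. As drawn, the reaction is `C/C(C(=O)N(C)C)=[C:4]1/[CH2:9][C:1](=O)[O:7]1>>CC(C(=O)N(C)C)=[C:4]=[CH2:9].O=[C:1]=[O:7]`. As drawn, from left to right, this step is a loss of carbon dioxide from a 4-alkylidene beta-lactone to an allene. Two bonds break, C9-C1 and O7-C4. C9-C4 rises to a double bond, and C1-O7 rises to a double bond. C1 leaves with both oxygens in `O=C=O`, and C4 and C9 end up in the allene `C=C=C(C)C(=O)N(C)C`.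

The forecaster reasoned that cleavage of O7-C4 would leave the electrons on oxygen. Cleavage of C9-C1 would instead put negative charge on C9, and the forecaster judged that much less favourable. The forecaster concluded that O7-C4 would be the weak point and that C9-C1 would give way after it. It expected a single stage through a single barrier. The forecaster reasoned that the stability of carbon dioxide would make the reaction release energy, and it judged that the transition state would be central. It expected the dimethylamide group to raise the barrier.

For the energies along the path, barriers are counted from the minimum at the reactant end of the path; unless something else is named they are given in electronic energy, in the gas phase, at B3LYP-D3(BJ)/def2-SVP. For the bonds, the charges are IAO charges and the bond orders are of Wiberg's kind, in the IAO basis. The two bonds to watch are C9-C1 and O7-C4: at 1% of the stretch of the path in which the bonds change the electronic energy at B3LYP-D3(BJ)/def2-SVP in the gas phase is 9.0 kcal/mol above the minimum at the reactant end of the path, with C9-C1 at 1.53 Å (bond order 0.93), O7-C4 at 1.57 Å (0.88).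

Where does the transition state lie? The transition state lies at 57% of the stretch of the path in which the bonds change. At the saddle point O7-C4 and C9-C1 remain the bonds to read: at 57% of the stretch of the path in which the bonds change the electronic energy at B3LYP-D3(BJ)/def2-SVP in the gas phase is 45.6 kcal/mol above the minimum at the reactant end of the path, with C9-C1 at 1.78 Å (bond order 0.56), O7-C4 at 2.16 Å (0.19). For the climb to this saddle point, the calculation has a barrier of 50.3 kcal/mol in electronic energy above the minimum at the reactant end of the path at ωB97M-V/def2-TZVP//B3LYP-D3(BJ)/def2-SVP in the gas phase. The path's own profile stands at a barrier of 45.6 kcal/mol in electronic energy above the minimum at the reactant end of the path at B3LYP-D3(BJ)/def2-SVP in the gas phase. The blind forecast of 38.0 kcal/mol for the barrier in electronic energy above the minimum at the reactant end of the path at B3LYP-D3(BJ)/def2-SVP in the gas phase lies 7.6 kcal/mol under the calculated value.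

Do the two bonds change together or one after the other? The blind forecast that O7-C4 would change before C9-C1 along the path holds: along the path C9-C1 lags behind O7-C4. Bond by bond, O7-C4 is half changed at 40% of the stretch of the path in which the bonds change, and C9-C1 is half changed at 62% of that stretch. On the position of the saddle point, the blind forecast that the transition state would be central does not hold: the two breaking bonds have made 61% of their change in bond order at the transition state, on average: by that measure (under 40% early, over 60% late) it is late; where it lies on the way, in per cent of the stretch, is another measure. The blind forecast that the path would run in one stage holds: the path has a single stage.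

At 57% of the stretch of the path in which the bonds change the path is not yet at its end: the energy there lies 48.7 kcal/mol above the minimum at the product end of the path. The calculation gives a reaction energy of -3.1 kcal/mol in electronic energy between the minima at the two ends of the path at B3LYP-D3(BJ)/def2-SVP in the gas phase.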